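`C[Si](C)(C)/[CH:6]=[CH:8]/[CH2:5][B:1](Cl)Cl>>C[Si](C)(C)[C@H:6]([CH:8]=[CH2:5])[B:1](Cl)Cl`

`Fc1ccc(/[CH:6]=[CH:8]/[CH2:5][B:1](Cl)Cl)cc1>>Fc1ccc([C@@H:6]([CH:8]=[CH2:5])[B:1](Cl)Cl)cc1`

The pair shown is made of two reactions of a single class: from left to right as drawn, a 1,3-borotropic shift of an allylboron compound each time.

Common to the trimethylsilyl member and the 4-fluorophenyl member: a boron atom, B1, carrying two chlorines, plus a three-carbon chain, C5, C8 and C6, with one group on C6. Left-hand side of each: B1 is bonded to the methylene carbon C5, C5 is singly bonded to C8, and C8 is doubly bonded to C6. Right-hand side of each: B1 is bonded to C6, and C5 is a methylene end doubly bonded to C8. Bond changes, the same for both members: B1-C6 forms and B1-C5 breaks. C5-C8 rises to a double bond, and C8-C6 drops to a single bond.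

The one change of group is on C6. The trimethylsilyl member has a silicon atom bonded to C6, with three methyl groups on that silicon. The 4-fluorophenyl member has a benzene ring bonded to C6 through a ring carbon. Its fluorine is para to that ring carbon, off the atoms whose bonds change. On both sides of both reactions the group stands directly on C6, an atom whose bonds change. On the left-hand side C6 is the doubly bonded chain end, and on the right-hand side it carries B1 as well.

What is compared throughout is the reaction energy at B3LYP-D3(BJ)/def2-SVP in the gas phase; which member has the lower, that is the more negative, reaction energy is said only for differences above 1.0 kcal/mol; neither kind of energy has structures of its own: structures and harmonic frequencies are those of B3LYP-D3(BJ)/def2-SVP; for both members the reaction energy is taken between the reactant and the product, each at its lowest located minimum, right-hand side less left-hand side; the zero-point-corrected energy of a molecule is its electronic energy together with what its harmonic vibrations hold at absolute zero.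

The reaction energies in electronic energy are -5.6 kcal/mol (the trimethylsilyl member) and 6.1 kcal/mol (the 4-fluorophenyl member), so that the trimethylsilyl member lies 11.7 kcal/mol lower.

For the reaction energy in the zero-point-corrected energy the calculation returns -5.4 kcal/mol for the trimethylsilyl member and 5.9 kcal/mol for the 4-fluorophenyl member, so that the trimethylsilyl member lies 11.3 kcal/mol lower.

The difference, the 4-fluorophenyl member's reaction energy less the trimethylsilyl member's, is what a formal exchange would cost or give: the 4-fluorophenyl member's reaction forwards together with the trimethylsilyl member's backwards.

From electronic energy to the zero-point-corrected energy, +0.2 kcal/mol is the shift of the trimethylsilyl member's reaction energy and -0.2 kcal/mol that of the 4-fluorophenyl member's; the difference between the two changes by 0.4 kcal/mol, from +11.7 kcal/mol to +11.3 kcal/mol.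

In this class, where 88 pairs of 89 reactions are counted, a reaction energy shifts by 0.2 kcal/mol in the median, a difference by 0.4 kcal/mol (sizes only); eight in ten differences change by 0.6 kcal/mol at most; 69 pairs can be ranked in electronic energy, and in the zero-point-corrected energy the ranking is unchanged in 69, reversed in none and lost, as too close, in none; this pair was itself counted.

If the pair is a new one of this class, the difference in the zero-point-corrected energy can be put equal to the one in electronic energy, a rule that is off by 0.6 kcal/mol or less eight times out of ten; of the 69 ranked pairs the ranking survives in 69; for a single reaction energy the median shift, 0.2 kcal/mol, is not above the 0.4 kcal/mol by which a difference changes; the counts compare one setting with the other and give no verdict on the harmonic treatment.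

The rule, applied to this pair, misses by 0.4 kcal/mol, within the 0.6 kcal/mol allowed; and the trimethylsilyl member keeps the lower reaction energy from electronic energy to the zero-point-corrected energy.

How often such an estimate holds was counted on some computed cases of the class; for further cases it may hold less often.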